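The cyclopropyl member is `C[C:2]#[CH:7].C1CC1[S:9][OH:8]>>C/[CH:2]=[CH:7]/[S@:9](C1CC1)=[O:8]`, and the cyanomethyl member is `C[C:2]#[CH:7].N#CC[S:9][OH:8]>>C/[CH:2]=[CH:7]/[S@@:9](CC#N)=[O:8]`.

Taken from left to right as drawn, each of the two reactions is a syn addition of a sulfenic acid to an alkyne over five centres, giving the vinyl sulfoxide.

Both members have the same alkyne on the left-hand side, with C2 bearing the methyl group and C7 the terminal hydrogen. In both, the other molecule on that side is a sulfenic acid, with S9 bonded to O8 and O8 bonded to H8. The right-hand side of each is one molecule, the vinyl sulfoxide. The bond changes are the same in both reactions: C2-H8 forms, C7-S9 forms and O8-H8 breaks. C2-C7 is a triple bond on the left and a double bond on the right, and the sulfur-oxygen bond is single on the left and double on the right. The one group changed is the one on S9: a cyclopropyl ring in the cyclopropyl member, a cyanomethyl group in the cyanomethyl member. On both sides of each reaction, this group is attached directly to S9, an atom whose bonds change.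

Only the kind of energy changes; level and medium stay B3LYP-D3(BJ)/def2-SVP and the gas phase; structures are not part of the comparison: reactants and products are those of B3LYP-D3(BJ)/def2-SVP, and so are the harmonic frequencies; lower means more negative or less positive, and a lower member is named only where the two differ by more than 1.0 kcal/mol; either member's reaction energy is a difference between the separate, relaxed molecules of the two sides: right-hand side less left-hand side; each free energy is that of ideal gases at 1 atm and 298.15 K; a product that is one molecule has less free motion than the two reactants had, and only the free energy counts that loss of entropy.

In electronic energy, -26.3 kcal/mol is computed as the reaction energy of the cyclopropyl member, -24.7 kcal/mol as that of the cyanomethyl member, so that the cyclopropyl member lies 1.6 kcal/mol lower.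

The cyclopropyl member has a reaction energy of -11.9 kcal/mol in free energy, the cyanomethyl member one of -10.7 kcal/mol: the cyclopropyl member is lower in reaction energy by 1.2 kcal/mol.

The difference, the cyanomethyl member's reaction energy less the cyclopropyl member's, is itself a reaction energy: that of a formal exchange, the cyanomethyl member's reaction run forwards and the cyclopropyl member's run backwards.

Between electronic energy and free energy the shifts in reaction energy are +14.4 kcal/mol for the cyclopropyl member, +14.0 kcal/mol for the cyanomethyl member; with its sign, the difference is +1.6 kcal/mol before and +1.2 kcal/mol after the change, 0.4 kcal/mol apart.

The count for this class covers 279 pairs built from 200 reactions: the median sizes are 14.5 kcal/mol for the shift of a reaction energy and 0.4 kcal/mol for the change of a difference; in eight pairs out of ten the change stays at 0.7 kcal/mol or less; for the 191 pairs that can be ranked in electronic energy, the ranking in free energy is the same in 178, reversed in none and too close to call in 13; the pairs counted for the class include this pair.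

If a pair is a new one of this class, the difference in electronic energy serves as the estimate in free energy, to within 0.7 kcal/mol eight times out of ten; the lower member stays the lower in 178 of 191 pairs that can be ranked; a difference changes by 0.4 kcal/mol in the median, a reaction energy on its own shifts by 14.5 kcal/mol: at least twice as much; whether the harmonic treatment is right in itself, these counts do not say.

Held against that rule, this pair's difference changes by 0.4 kcal/mol, within the rule's 0.7 kcal/mol; the ranking is the same both times: the cyclopropyl member lies lower in electronic energy and in free energy.

How often such an estimate holds was counted on some computed cases of the class; for further cases it may hold less often.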